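`O=[C:6]=[CH:4][CH:7](OO)[OH:2]`

I start with the bonds. C6-O2 forms. C7-O2 breaks. That is the whole of what is made and lost, as drawn. The hydroxyl group leaves one carbon and lands on another.

Now the structures. The reactant is `O=[C:6]=[CH:4][CH:7](OO)[OH:2]`. C6 is the central carbon of the ketene unit, double-bonded to an oxygen on one side and to C4 on the other. C4 carries one hydrogen and is joined to C7. C7 carries three things besides C4: a hydrogen, the hydroperoxy group and the hydroxyl oxygen O2. The product is `O=[C:6]([OH:2])/[CH:4]=[CH:7]\OO`. There O2 sits on C6, so C6 has become the carbon of a carboxylic acid group. C6-C4 drops to a single bond. C7-C4 rises to a double bond. The hydroperoxy group stays on C7 throughout.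

I count the atoms that take part: C6, C4, C7, O2. At the transition state the reacting atoms form a ring of four atoms. O2 keeps its hydrogen the whole way, going by the drawn structures.

What is open? How high is the climb? Where on the path does the transition state lie? How does the path look as a whole? I commit to walking it from the reactant end.

I need conventions before I read anything. For the bonds, bond orders are Wiberg bond orders in the IAO basis. For the energies, unless something else is named, an energy here is an electronic energy at B3LYP-D3(BJ)/def2-SVP in the gas phase, and a barrier is counted from the minimum at the reactant end of the path.

I begin at the start of the stretch and look at O2: how long is its contact to C6, and what does its bond to C7 look like? In the calculation, 1% into the stretch of the path in which the bonds change, the electronic energy at B3LYP-D3(BJ)/def2-SVP in the gas phase stands at 7.7 kcal/mol above the minimum at the reactant end of the path; C6-O2 is 2.22 Å long (bond order 0.06), C7-O2 is 1.43 Å long (0.92).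

Next I go to the middle of the stretch. The same two distances are the thing to watch, and the energy beside them. The computed path says that 50% into that stretch the energy stands at 36.9 kcal/mol; C6-O2 is 1.73 Å long (bond order 0.48), C7-O2 is 1.88 Å long (0.50).

Where does each of the two bonds pass the midpoint of its own change? For the new bond, C6-O2 reaches half of its change at 53% of the stretch of the path in which the bonds change. For the old one, C7-O2 reaches half of its change at 50% of that stretch.

Now the saddle point. Where is it? The calculation finds that the transition state lies at 56% of that stretch. As a verdict on its position, judged by how far the bond changes have come, the transition state is central. As for stages, the path has a single stage.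

That leaves the height. The top of this path corresponds to a barrier in electronic energy above the minimum at the reactant end of the path at B3LYP-D3(BJ)/def2-SVP in the gas phase that comes to 37.8 kcal/mol. On the same geometries, the second level yields a barrier in electronic energy above the minimum at the reactant end of the path at ωB97M-V/def2-TZVP//B3LYP-D3(BJ)/def2-SVP in the gas phase that comes to 41.2 kcal/mol.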